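`CC(=O)[C@@H:3](C)[CH2:6][N+:9](C)(C)[O-:7]>>CC(=O)[C:3](C)=[CH2:6].C[N:9](C)[OH:7]`

`C[C@@H:3](C(F)(F)F)[CH2:6][N+:9](C)(C)[O-:7]>>C[C:3](C(F)(F)F)=[CH2:6].C[N:9](C)[OH:7]`

The two reactions drawn here belong to one class: read from left to right, each is a Cope elimination.

The acetyl member and the trifluoromethyl member share the same working end. Each starts from an amine oxide: N9 carries two methyl groups and a formal positive charge, and O7 on N9 carries a formal negative charge. N9 is tied through the methylene carbon C6 to C3, and C3 holds H3, a methyl group and one further group. In both reactions O7 takes H3 from C3, so the H3-O7 bond forms and the H3-C3 bond breaks. The C6-N9 bond also breaks, and C3-C6 rises to a double bond.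

That one further group is the single change between the two: an acetyl group in the acetyl member, a trifluoromethyl group in the trifluoromethyl member. It sits directly on C3, the atom that gives up H3 and becomes one end of the double bond. It stays bonded to C3 throughout, and none of its own bonds is drawn as changing.

The nitrogen part leaves as dimethylhydroxylamine in both reactions, with the former H3 now on O7. The carbon part is an alkene with a terminal methylene at C6 and the methyl group still on C3. In the acetyl member that alkene is an enone, its carbonyl carbon bonded to C3. In the trifluoromethyl member it is a propene with three fluorines on the carbon bonded to C3.

For either member a barrier is the height above the reactant at its lowest located minimum; a gap is called only where it is larger than 1.0 kcal/mol; the geometries come from B3LYP-D3(BJ)/def2-SVP for both kinds of energy, the harmonic frequencies from the same level; the numbers compared are barriers at B3LYP-D3(BJ)/def2-SVP in the gas phase; for the free energies every molecule counts as an ideal gas at 1 atm and 298.15 K.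

In electronic energy the barrier is 9.5 kcal/mol for the acetyl member and 15.8 kcal/mol for the trifluoromethyl member; the gap is 6.3 kcal/mol, and the lower barrier is the acetyl member's.

The acetyl member comes to a barrier of 5.6 kcal/mol in free energy, the trifluoromethyl member to one of 11.2 kcal/mol; between the two lies a gap of 5.6 kcal/mol, the acetyl member being the lower.

The acetyl member's barrier moves by -3.9 kcal/mol from electronic energy to free energy, the trifluoromethyl member's by -4.6 kcal/mol; the trifluoromethyl member's barrier less the acetyl member's makes a gap of +6.3 kcal/mol before the change and of +5.6 kcal/mol after, a move of 0.7 kcal/mol.

Across 65 counted pairs of 82 reactions in this class, the median size of a barrier's move is 4.5 kcal/mol, that of a gap's move 0.9 kcal/mol; 1.5 kcal/mol or less is the move of eight gaps in ten; of the 57 pairs with a called gap in electronic energy the order is the same in free energy for 46, the other way round for none and too close to call for 11; this pair is one of those counted.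

For a further pair of this class, the gap in free energy is usually found within 1.5 kcal/mol of the gap in electronic energy; a barrier by itself moves by 4.5 kcal/mol in the median, at least twice as far as a gap (0.9 kcal/mol); what is counted is what the change of the kind of energy does to a pair's gap, not the error of the harmonic treatment.

Here the gap moves by 0.7 kcal/mol, which is within the allowance of 1.5 kcal/mol; the order of the two holds, with the acetyl member the lower in electronic energy as in free energy.

How often such an estimate holds was counted on some computed cases of the class; for further cases it may hold less often.

With the geometries unchanged, a better level, ωB97M-V/def2-TZVP, gives electronic barriers of 14.3 kcal/mol for the acetyl member and 23.5 kcal/mol for the trifluoromethyl member.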